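Start with what you can read off the drawing: `[F:9][C:1][F:2].CC(C)(c1ccc(C(F)(F)F)cc1)[C:7]#[CH:5]>>CC(C)(c1ccc(C(F)(F)F)cc1)[C:7]1=[CH:5][C@@:1]1([F:9])[F:2]`. On the left you have C1, a carbon carrying the two fluorines F9 and F2 and nothing else. Beside it stands an alkyne. C5 carries one hydrogen, and C7 carries a quaternary carbon with two methyl groups and a benzene ring, which has a trifluoromethyl group at its para position.

As drawn, from left to right, this step is an addition of a singlet carbene to an alkyne (a cyclopropene forms).

What must change? Two new bonds form, C1-C5 and C1-C7. C5-C7 is drawn triple on the left and double on the right. The product as drawn holds a three-membered ring with a double bond in it.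

So what barrier would you expect from these structures? The forecaster reasoned that the lone pairs of the two fluorines should feed the empty p orbital of the carbene. It expected this to make the carbene a weak electrophile. The forecaster judged an alkyne a poorer partner than an alkene. It reasoned that the remote trifluoromethyl group should thin the electron density of the alkyne a little. The forecaster concluded that the addition should face a real barrier.

And the energy of the whole step? The forecaster reasoned that trading one weak pi bond for two sigma bonds should take the step clearly downhill. It expected the fluorines on the free carbene to trim that gain somewhat.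

Now to the calculation. Unless something else is named, an energy here is an electronic energy at ωB97M-V/def2-TZVP on geometries from B3LYP-D3(BJ)/def2-SVP in the gas phase, and a barrier is counted from the separated molecules.

How high is the climb? The calculation lands on a barrier of 11.4 kcal/mol in electronic energy above the separated molecules at ωB97M-V/def2-TZVP//B3LYP-D3(BJ)/def2-SVP in the gas phase.

The blind forecast of 13.0 kcal/mol for the barrier in electronic energy above the separated molecules at ωB97M-V/def2-TZVP//B3LYP-D3(BJ)/def2-SVP in the gas phase was 1.6 kcal/mol too high, which counts as a hit.

Does that number stay put when you change the method? Keep the structures and swap the energy evaluation: on the geometries optimised at B3LYP-D3(BJ)/def2-SVP, the saddle point's and those of the minima on both sides, the barrier in electronic energy above the separated molecules in the gas phase comes to 4.1 kcal/mol at B3LYP-D3(BJ)/def2-SVP, 8.0 kcal/mol at B3LYP/6-31G(d), 8.1 kcal/mol at ωB97X-D/def2-SVP and 11.4 kcal/mol at ωB97M-V/def2-TZVP.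

You can also read two of these as shifts. Set against B3LYP-D3(BJ)/def2-SVP, B3LYP/6-31G(d)//B3LYP-D3(BJ)/def2-SVP raises the barrier, counted from the separated molecules, by 3.9 kcal/mol, both in electronic energy in the gas phase. Set against B3LYP-D3(BJ)/def2-SVP, ωB97X-D/def2-SVP//B3LYP-D3(BJ)/def2-SVP raises the barrier, counted from the separated molecules, by 4.0 kcal/mol, both in electronic energy in the gas phase.

Where does the step lead? The path closes with a reaction energy of -47.4 kcal/mol in electronic energy between the minima at the two ends of the path at ωB97M-V/def2-TZVP//B3LYP-D3(BJ)/def2-SVP in the gas phase. The geometry's own level reports a reaction energy of -53.6 kcal/mol in electronic energy between the minima at the two ends of the path at B3LYP-D3(BJ)/def2-SVP in the gas phase. Separate molecules yield a reaction energy of -50.7 kcal/mol in electronic energy between the separate, relaxed molecules of the two sides at ωB97M-V/def2-TZVP//B3LYP-D3(BJ)/def2-SVP in the gas phase.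

As for the energy of the whole step, the blind forecast of -42.0 kcal/mol for the reaction energy in electronic energy between the separate, relaxed molecules of the two sides at ωB97M-V/def2-TZVP//B3LYP-D3(BJ)/def2-SVP in the gas phase was 8.7 kcal/mol too high.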